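The bonds to make and break in `C[C:2](=[CH2:5])[CH-:6][N+:8]#[C:7]c1cccc(F)c1>>C[C:2]1=[CH:6][N:8]=[C:7](c2cccc(F)c2)[CH2:5]1` all lie on the chain that runs from C5 through C2, C6 and N8 to C7. C7-C5 forms and closes that chain on itself, and no bond is drawn as breaking outright. C2-C5 drops to a single bond, C6-C2 rises to a double bond, and C7-N8 goes from a triple bond to a double bond. In the open-chain reactant, C5 is a terminal methylene carbon, and C2 carries a methyl group. C6 bears one hydrogen and a formal minus charge, and N8 next to it bears a formal plus charge. C7 carries a phenyl ring with a fluorine in the meta position. The product is a neutral five-membered ring with one nitrogen in it. Its C5 is a methylene group joined to C2 and C7, and the formal charges on C6 and N8 are gone.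

Of this reaction's class 53 reactions are computed by us and summarised on a card (the numbers of one class's reactions, counted together); each is, as drawn, a 1,5-electrocyclisation of a C-vinyl nitrile ylide; these reactions all start from a nitrile ylide with a prop-1-en-2-yl group on the carbanion carbon and a carbon group on the nitrile carbon, a C-vinyl nitrile ylide with methyl on the nitrile carbon and a group on the inner carbon of the vinyl group or a C-vinyl nitrile ylide with a para-substituted phenyl ring on the nitrile carbon. Electronic energies throughout, at ωB97M-V/def2-TZVP//B3LYP-D3(BJ)/def2-SVP in the gas phase; barriers are measured from the minimum at the reactant end of the path. 9.9 kcal/mol is the card's median barrier, and 9.1 kcal/mol to 10.8 kcal/mol holds eight of ten of its barriers. Tried on its own members, each left out in turn, the median of the others misses the calculated barrier by 0.6 kcal/mol on the mean; 100% of these estimates lie within two kcal/mol. This reaction's own estimate, made without it, is 9.9 kcal/mol. This reaction's barrier from the calculation itself is 9.4 kcal/mol. Against the card's middle eight tenths this barrier lies inside the span. At 0.5 kcal/mol too high, the estimate's miss is about as large as the card's mean error of 0.6 kcal/mol. At the saddle point, for C7-C5 the card's middle eight tenths run from 2.43 Å to 2.46 Å, the card's estimate is 2.45 Å, the calculated length 2.45 Å.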